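Read off the drawing: an isocyanate group on a four-membered ring, on the carbon next to a ring nitrogen that carries a hydroxyl group: `O=C1C[N:3](O)[CH:8]1[N:1]=[C:6]=O>>O=C1C[N:3](O)[C:6](=O)[N:1]=[CH:8]1`. The steps of one class all share one pattern of changing bonds between the same elements; in this step a carbon-nitrogen bond forms, a carbon-nitrogen bond breaks, a carbon-nitrogen single bond becomes a double bond and a carbon-nitrogen double bond becomes a single bond; the members are steps that start from one molecule, taken from a public data set and computed anew. The class takes in which changing bonds share an atom and leaves out all else in a structure; in size the members go up to 10 non-hydrogen atoms. The reactant's four-membered ring is made of a ketone carbon, a methylene carbon, N3 and C8. N3 carries the hydroxyl group and is bonded to the methylene carbon and to C8. C8 carries one hydrogen, is bonded to the ketone carbon and holds the isocyanate group through N1. C6 is the central carbon of that group, double-bonded to N1 and to the terminal oxygen. Now the changes. N3-C6 forms, joining the ring nitrogen to the isocyanate carbon. N3-C8 breaks, and the four-membered ring opens there. C6-N1 drops to a single bond and C8-N1 rises to a double bond. At the saddle point N3, C6, N1 and C8 form a ring of four atoms. The product is a six-membered ring in which N1 and C6 stand between N3 and C8: C6 is a carbonyl carbon bonded to N3 and N1, and C8 is an imine carbon with its hydrogen. The two barriers are taken from the minimum at the reactant end of the path; one level serves throughout, B3LYP-D3(BJ)/def2-SVP in the gas phase, for geometries and harmonic frequencies too; in this class one molecule passes through the saddle point. To the electronic barrier is added the change in zero-point energy, the energy that a molecule's vibrations keep even at absolute zero. For this step the calculation gives 39.3 kcal/mol in electronic energy and 38.3 kcal/mol with zero-point energy: its correction is -1.0 kcal/mol. 99 steps of the class are counted: their median correction is -1.6 kcal/mol, and four of five run from -2.5 kcal/mol to -0.8 kcal/mol; this step's correction lies inside that range. A margin of 0.9 kcal/mol around the electronic barrier less 1.6 kcal/mol took in at least four in five of these steps: keep it for a further step. Here: 39.3 kcal/mol less 1.6 kcal/mol leaves 37.7 kcal/mol, against 38.3 kcal/mol computed: 0.6 kcal/mol apart, inside the margin.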